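In the reactant `C[n:7]1[n:5][n:9][c:1](-c2ccc(C3CC3)cc2)[n:8]1`, a methyl group sits on N7 and a phenyl ring sits on C1, and that phenyl ring carries a cyclopropyl group at the para position. Both substituents stand on atoms of one five-membered ring, a tetrazole made of four nitrogen atoms and one carbon atom. Going round the ring from the methyl-bearing atom, the sequence is N7, N5, N9, C1, N8, and back to N7. N5, N9 and N8 carry no substituent. N8 lies between the two substituted ring atoms, bonded to both N7 and C1. N5 and N9 form the ring's other link between these two atoms.

The reaction takes the ring apart at two places: C1-N9 breaks and N7-N5 breaks. These two cuts release N5 and N9 as one small molecule, dinitrogen `[N:5]#[N:9]`, in which N5-N9 rises to a triple bond. The remaining three ring atoms stay joined as an open chain, `C[N-:7][N+:8]#[C:1]c1ccc(C2CC2)cc1`, in the sequence N7, N8, C1. In that chain, C1-N8 rises to a triple bond. N7 carries a formal negative charge and N8 a formal positive charge. The methyl group stays on N7, now an end of the chain, and the phenyl ring with its cyclopropyl group stays on C1, at the other end. No bond of the phenyl ring or of the cyclopropyl group stands among those that change. The whole reaction as drawn is `C[n:7]1[n:5][n:9][c:1](-c2ccc(C3CC3)cc2)[n:8]1>>C[N-:7][N+:8]#[C:1]c1ccc(C2CC2)cc1.[N:5]#[N:9]`: one ring molecule gives two product molecules.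

As drawn, this reaction is a loss of dinitrogen from a 2,5-disubstituted tetrazole to a nitrile imine; a card of that class is counted over 39 such reactions that we have computed ourselves, each with a path that joins its two ends; all of them have an acceptor group, an alkyl group or a substituted alkyl group as their varied group; the card was counted without this reaction, of which the same holds. The level is ωB97M-V/def2-TZVP//B3LYP-D3(BJ)/def2-SVP in the gas phase, the energies are electronic, and a barrier counts from the minimum at the reactant end of the path. Eight of ten barriers of the card lie between 45.7 kcal/mol and 52.9 kcal/mol; the median, 51.5 kcal/mol, is the estimate for this reaction. As an estimate for a member left out, the median of the others has a mean absolute error of 2.3 kcal/mol; for 79% of the members it lies within two kcal/mol. This reaction's calculated barrier is 51.5 kcal/mol. Against the card's middle eight tenths this barrier lies inside the span. The estimate came out exactly right, to the tenth; the card's mean error is 2.3 kcal/mol. At the saddle point, for C1-N9 eight of ten of the card's reactions have 1.78 Å to 1.83 Å; their median, the estimate, is 1.81 Å, and the calculation gives 1.83 Å, 0.02 Å from it; for N7-N5 eight of ten of the card's reactions have 2.13 Å to 2.26 Å; their median, the estimate, is 2.16 Å, and the calculation gives 2.14 Å, 0.02 Å from it. As judged by how far its bonds have changed, the saddle point is late.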